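`CC(=O)OC[C:3](=[CH2:9])[CH2:4][O:8][S@@:2](C)=O`

How high is the barrier of this step, and how far does the number differ from level to level?

Start with the ring of five atoms in which the bonds change at the saddle point: S2, O8, C4, C3 and C9, in the reaction `CC(=O)OC[C:3](=[CH2:9])[CH2:4][O:8][S@@:2](C)=O>>CC(=O)OC[C:3]([CH2:9][S@:2](C)(=O)=[O:8])=[CH2:4]`. The step drawn here, read from left to right, is a [2,3] rearrangement of an allyl sulfinate to an allyl sulfone.

Take the left side of the drawing. C4 is a methylene carbon bonded to O8, O8 is bonded to the sulfur S2, and the sulfur also carries a methyl group and a second oxygen. C3 is joined to C4 and carries a double bond to the methylene end C9. On the right side, S2 holds C9, the methyl group and two oxygens, and the carbon-carbon double bond lies between C3 and C4. The arm with the ester group on C3 is drawn alike on both sides. So the new bond C9-S2 forms and C4-O8 breaks. C3-C4 rises to a double bond, C9-C3 drops to a single bond, and O8-S2 rises to a double bond.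

The saddle point and the minima on both sides were optimised at B3LYP-D3(BJ)/def2-SVP. Every other level here is a single point on those optimised structures. That leaves three questions. How high is the saddle point at the level of the optimisation? What do the two single-point levels give for it? And how do the two sides of the reaction compare at each level?

Unless something else is named, an energy here is an electronic energy at B3LYP-D3(BJ)/def2-SVP in the gas phase, and a barrier is counted from the reactant at its lowest located minimum.

At the level of the optimisation, the calculation arrives at a barrier in electronic energy above the reactant at its lowest located minimum at B3LYP-D3(BJ)/def2-SVP in the gas phase that comes to 34.9 kcal/mol. The next single point brings a barrier in electronic energy above the reactant at its lowest located minimum at B3LYP-D3(BJ)/6-31G(d)//B3LYP-D3(BJ)/def2-SVP in the gas phase that comes to 33.3 kcal/mol. The remaining single point brings a barrier in electronic energy above the reactant at its lowest located minimum at M06-2X/6-311+G(d,p)//B3LYP-D3(BJ)/def2-SVP in the gas phase that comes to 41.2 kcal/mol.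

Now the two sides of the step. For the optimised reactant and product, the starting level yields a reaction energy in electronic energy between the separate, relaxed molecules of the two sides at B3LYP-D3(BJ)/def2-SVP in the gas phase that comes to 2.4 kcal/mol. The next single point yields a reaction energy in electronic energy between the separate, relaxed molecules of the two sides at B3LYP-D3(BJ)/6-31G(d)//B3LYP-D3(BJ)/def2-SVP in the gas phase that comes to -1.1 kcal/mol. The remaining one yields a reaction energy in electronic energy between the separate, relaxed molecules of the two sides at M06-2X/6-311+G(d,p)//B3LYP-D3(BJ)/def2-SVP in the gas phase that comes to -0.5 kcal/mol.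

Now set each single point beside the level of the optimisation, in the same order, beginning with the barrier. Going from B3LYP-D3(BJ)/def2-SVP to B3LYP-D3(BJ)/6-31G(d)//B3LYP-D3(BJ)/def2-SVP, in electronic energy in the gas phase, lowers the barrier, counted from the reactant at its lowest located minimum, by 1.6 kcal/mol. For the remaining level, going from B3LYP-D3(BJ)/def2-SVP to M06-2X/6-311+G(d,p)//B3LYP-D3(BJ)/def2-SVP, in electronic energy in the gas phase, raises the barrier, counted from the reactant at its lowest located minimum, by 6.3 kcal/mol. Outside that comparison, ωB97M-V/def2-TZVP, which benchmarks usually find more accurate, gives this step a barrier of 35.8 kcal/mol and a reaction energy of -12.4 kcal/mol on the same geometries.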